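`C[C@H:2]1[C:9](=O)[O:6][C@@H:5]1N`

C5-C2, C9-O6, C2-C9 and C5-O6: these four bonds are the ones to find in the reaction `C[C@H:2]1[C:9](=O)[O:6][C@@H:5]1N>>N[CH:5]=[O:6].C[CH:2]=[C:9]=O`. In this step, as in every member of its class, a carbon-carbon bond breaks, a carbon-oxygen bond breaks, a carbon-carbon single bond becomes a double bond and a carbon-oxygen single bond becomes a double bond; the members are steps that start from one molecule, all from two public data sets and recomputed here. Membership goes by the changing bonds and by which of them share an atom, not by what else the molecule bears; the largest member has 9 non-hydrogen atoms.

What are you looking at on the left? The reactant is a four-membered lactone, and you can read its ring in one pass: C2, C9, O6, C5, and back to C2. What does each ring atom bear? C2 carries a methyl group and one hydrogen, and it is a stereocentre as drawn. C9 is the carbonyl carbon, doubly bonded to its oxygen outside the ring. O6 is the ring oxygen, bonded to C9 and C5. C5 carries an amino group and one hydrogen, and it is a stereocentre as well. Which bonds go? Two ring bonds break, C5-C2 and C9-O6, and you can see that they share no atom. The other two ring bonds each gain order: C2-C9 rises to a double bond and C5-O6 rises to a double bond. What comes out? Two separate molecules. One is formamide, where C5 bears the amino group, its hydrogen and a double bond to O6. The other is methylketene, where C2 bears the methyl group, its hydrogen and a double bond to C9, and C9 bears two double bonds, one to C2 and one to its oxygen.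

One level throughout, B3LYP-D3(BJ)/def2-SVP, geometries and harmonic frequencies included; 298.15 K, an ideal gas at 1 atm; in this class one molecule passes through the saddle point; each barrier is taken from the minimum at the reactant end of the path. A Gibbs free energy of activation adds to the electronic barrier the changes in zero-point energy, thermal enthalpy and, times minus the temperature, entropy. The electronic barrier of this step, 38.6 kcal/mol, becomes 35.3 kcal/mol in free energy: the correction amounts to -3.3 kcal/mol. Taken alone the entropy term amounts to -0.9 kcal/mol; with one molecule, translation is kept and rotation nearly so, and what changes is vibration. 90 steps of the class are counted: their median correction is -3.5 kcal/mol, and four of five run from -4.6 kcal/mol to -2.7 kcal/mol; this step's correction lies inside that range. A margin of 1.1 kcal/mol around the electronic barrier less 3.5 kcal/mol took in at least four in five of these steps: keep it for a further step. Here: 35.1 kcal/mol with the median correction, 35.3 kcal/mol by the calculation: 0.2 kcal/mol apart, inside the margin.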